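What does this step take: `[CH:5](CN(C(=O)c1cc(c2c(c1O)cccc2)Br)c1[c:6]cc(cc1Cl)N)=[CH2:7]>>c1(c2ccccc2c(c(C(=O)N2C[C@H:5]([c:6]3cc(N)cc(c32)Cl)[CH2:7])c1)O)Br`?

Begin with the bonds. C5-C6 has to form, and C7-C5 falls to a single bond; as drawn, no bond breaks. The step is a closure of a five-membered ring by an aryl radical at an allyl group.

Now look at the groups around the reacting atoms. C6 is the ring carbon with the open valence. Its neighbour in the ring bears the amide nitrogen, a chlorine stands on the other side of that neighbour, and an amino group sits on the same ring. C5 is the inner carbon of the double bond, joined through a methylene group to the amide nitrogen, and C7 is the terminal carbon. The nitrogen also carries the carbonyl group attached to a naphthalene ring with bromine and a hydroxyl group on it. In the product, the open valence stands on C7, as a methylene end.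

How near do C5 and C6 stand at the transition state, and how long is C7-C5 there? For the double bond, the calculation returns a C7-C5 distance of 1.32 Å at the start of the path. Across the gap between the two carbons we find C5-C6 measuring 2.27 Å in the transition state, and with it C7-C5 measuring 1.35 Å in the transition state. The closed ring has a C5-C6 length of 1.52 Å at the path's end, alongside C7-C5 measuring 1.48 Å in the path's last minimum.

How large is the barrier, and what energy separates the two sides? For the energies, gas-phase electronic energy is meant, counted from the minimum on the reactant side. The neural network potential OrbMol v2 yielded both energies and geometries. This step faces a barrier that comes to 5.1 kcal/mol. Across the whole step stands a -30.4 kcal/mol reaction energy between the minima at either end. A single initial conformer lies behind the barrier. The potential imitates ωB97M-V with def2-TZVPD.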